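`C/[N+:1]([CH2-:10])=[CH:5]/[C:2](C)=[O:9].c1cncc([C:7]#[CH:3])c1>>C[N:1]1[CH2:10][C:7](c2cccnc2)=[CH:3][C@H:5]1[C:2](C)=[O:9]`

`C/[N+:1]([CH2-:10])=[CH:5]/[C:2](C)=O.OC[C:7]#[CH:3]>>C[N:1]1[CH2:10][C:7](CO)=[CH:3][C@H:5]1[C:2](C)=O`

Read from left to right, both reactions drawn here are of one class: each is a 1,3-dipolar cycloaddition of an azomethine ylide to an alkyne.

The single change between the two structures is the group on C7 of the alkyne: in the 3-pyridyl member C7 carries a 3-pyridyl ring, and in the hydroxymethyl member it carries a hydroxymethyl group. Both alkynes are terminal, with C3 bearing a hydrogen atom and triply bonded to C7. The other partner, the same molecule in both members, is the azomethine ylide. Its N1 has a formal positive charge and carries a methyl group, C10 is a methylene end with a formal negative charge, and C5 is doubly bonded to N1 and carries an acetyl group through the carbonyl carbon C2. Two bonds form in each reaction, C5-C3 and C10-C7, and no bond breaks. C3-C7, triple in the alkyne, is drawn as a double bond in the product, and N1 ends as a neutral amine nitrogen with single bonds to C10, C5 and its methyl group. The changed group sits directly on a reacting atom: C7 gains the new bond to C10, while C3 gains the bond to C5 and keeps its hydrogen. Each product is a five-membered ring holding one nitrogen atom and one carbon-carbon double bond. The acetyl group stays on C5, a stereocentre as drawn, and the varied group stays on C7.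

Electronic energy and the gas phase hold for every barrier here; the two barriers have one kind of zero: the separated molecules; two barriers that lie 1.0 kcal/mol or less apart count as too close to call; no structure is optimised anew for either level: the geometries are those of B3LYP-D3(BJ)/def2-SVP. At M06-2X/def2-TZVP the barrier is 6.3 kcal/mol for the 3-pyridyl member and 5.1 kcal/mol for the hydroxymethyl member; between the two lies a gap of 1.2 kcal/mol, the hydroxymethyl member being the lower. The barriers at ωB97M-V/def2-TZVP are 5.7 kcal/mol for the 3-pyridyl member and 4.7 kcal/mol for the hydroxymethyl member: 1.0 kcal/mol apart, and so too close to call. From M06-2X/def2-TZVP to ωB97M-V/def2-TZVP the 3-pyridyl member's barrier moves by -0.6 kcal/mol and the hydroxymethyl member's by -0.4 kcal/mol; the gap, the hydroxymethyl member's barrier less the 3-pyridyl member's, goes from -1.2 kcal/mol to -1.0 kcal/mol: a move of 0.2 kcal/mol. With 77 pairs of 77 reactions of this class counted, a single barrier moves by a median of 0.6 kcal/mol, the gap of a pair by a median of 0.2 kcal/mol, signs left aside; eight of ten gaps keep within 0.3 kcal/mol; the order that is called at M06-2X/def2-TZVP, in 51 pairs, stands at ωB97M-V/def2-TZVP in 45, is turned round in none and is too close to call in 6; this pair is among those counted. Turning to a further pair of the class, the gap at M06-2X/def2-TZVP carries over to ωB97M-V/def2-TZVP as it is, within 0.3 kcal/mol in eight cases of ten; the barriers themselves move at least twice as far: 0.6 kcal/mol in the median against 0.2 kcal/mol; how true either level is lies outside these numbers. This pair's own move of the gap, 0.2 kcal/mol, lies within the 0.3 kcal/mol of eight in ten; the hydroxymethyl member has the lower barrier at M06-2X/def2-TZVP; at ωB97M-V/def2-TZVP the two are too close to call.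

How often such an estimate holds was counted on some computed cases of the class; for further cases it may hold less often.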